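`[H]/N=[C:8](/C)[CH2:4]/[CH:6]=[N:9]/O`

In the reactant, C8 carries a methyl group and an imine nitrogen with one hydrogen on it, and its third neighbour is the methylene carbon C4; the next carbon along the chain, C6, bears one hydrogen and is doubly bonded to N9, the oxime nitrogen, which carries a hydroxy group. The step as drawn is `[H]/N=[C:8](/C)[CH2:4]/[CH:6]=[N:9]/O>>[H]/N=[C:8](/C)[N:9](O)[CH:6]=[CH2:4]`. A class means here the same pattern of bonds that form, break or change their order, between the same elements; its members are steps of two public data sets, computed anew. Both molecules are open chains with no formal charge, and both contain the same atoms, so the step is an isomerisation. One bond forms, one bond breaks, and two bonds change their order. C4-C8 breaks, which parts the methylene carbon from C8 and the two groups on it. C8-N9 forms, a new bond from that same carbon to the oxime nitrogen. C8 therefore changes its place from one end of the chain C4, C6, N9 to the other end. C4-C6 rises to a double bond, and C6-N9 drops to a single bond. The methyl group, the imine group and the hydroxy group remain on the atoms that bear them, and no hydrogen changes its position. At the saddle point the reacting atoms C4, C6, N9 and C8 form a ring of four atoms. New in the product is a vinyl group on N9, with C4 as its methylene end, and N9 now bears three single bonds: to C6, to C8 and to the oxygen of the hydroxy group.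

Both barriers are electronic energies in the gas phase, counted from the minimum at the reactant end of the path, on geometries from B3LYP-D3(BJ)/def2-SVP. Between B3LYP/def2-SVP and B3LYP-D3(BJ)/def2-SVP this step's barrier moves by -0.9 kcal/mol: from 70.9 kcal/mol to 70.0 kcal/mol. That move has a median of -0.1 kcal/mol in its class (282 steps computed alike) and runs from -0.8 kcal/mol to +0.5 kcal/mol in eight of ten: this step lies under the lower end of that span. Between B3LYP/def2-SVP and B3LYP-D3(BJ)/def2-SVP the class's median move is small, -0.1 kcal/mol: on a next step of this class computed alike it is the allowance that counts: 0.7 kcal/mol around the barrier at B3LYP/def2-SVP with the median added, as in eight of ten or more of these steps. This step's own sum, 70.8 kcal/mol, misses its barrier at B3LYP-D3(BJ)/def2-SVP by 0.8 kcal/mol: more than the allowance; without the median added the miss is 0.9 kcal/mol; this step is itself among the 282 steps counted.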